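A: Take `c1c(cnc(c1)Nc1c2ccc(C(F)(F)F)cc2n[n:3]c1)C(F)(F)F.[CH3:1][Br:6]>>[CH3:1][n+:3]1nc2cc(ccc2c(c1)Nc1ccc(cn1)C(F)(F)F)C(F)(F)F.[Br-:6]`. In the substrate N3 stands in a ring, bonded to the second ring nitrogen and to a ring carbon that carries hydrogen. The next ring carbon carries the amine bridge to the pyridine ring. C1 carries three hydrogens and Br6.

B: Which bonds change?

A: N3-C1 forms and C1-Br6 breaks. In the product N3 bears a formal positive charge, and bromine is present as bromide.

A: The drawing shows a displacement of halide from an alkyl halide by the ring nitrogen of a pyridine-type ring.

B: Then how large is the barrier? Does the number change with the kind of energy? And from where do we count it?

A: For all of this, the scale is gas-phase electronic energy, from the separate molecules, if nothing else is said. Energies and geometries were produced by OrbMol v2 (a neural network potential). For the saddle point of this step, the computation finds a barrier that comes to 26.1 kcal/mol above the separated molecules, in electronic energy. The path was traced from a single starting conformer.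

B: And in free energy? What does the treatment of low modes after Grimme do?

A: It places each vibration's entropy between that of a harmonic oscillator and that of a free rotor, the softer the vibration the closer to the rotor, while zero-point energy and enthalpy stay harmonic. With that treatment, this step shows a barrier that comes to 38.6 kcal/mol above the separated molecules, in free energy (1 atm, 298 K, low modes treated after Grimme). In free energy, the barrier counted from the separate molecules lies 12.5 kcal/mol above its value in electronic energy.

B: Is there a second zero for the count?

A: Yes, and on it this step shows a barrier that comes to 28.8 kcal/mol above the two partners' complex, in electronic energy.

B: How far apart do the two zeros lie?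

A: From the partners' complex the electronic barrier is 2.7 kcal/mol higher than from the separated molecules.

B: And the free energy on that second zero?

A: There the step shows a barrier that comes to 31.6 kcal/mol above the partners' complex, in free energy. The potential imitates ωB97M-V/def2-TZVPD.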